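In `CO[C:4](=O)[C@@:6]1(C)[CH:3]=[CH:9][CH:7]=[C:8]1OC(C)C>>CO[C:4](=O)[C@@H:3]1[C:6](C)=[C:8](OC(C)C)[CH:7]=[CH:9]1` C4-C3 has to be made and C4-C6 has to be broken. As drawn, from left to right, this step is a [1,5]-sigmatropic shift of an acyl group around a cyclopentadiene ring.

Start with the reactant, `CO[C:4](=O)[C@@:6]1(C)[CH:3]=[CH:9][CH:7]=[C:8]1OC(C)C`. Its ring has five carbons, running C6, C3, C9, C7, C8 and back to C6. Note for myself: C6 is the one saturated ring carbon, and it has four carbon neighbours: C3 and C8 in the ring, a methyl group, and C4, the carbon of the methyl ester group. C4 carries its carbonyl oxygen and its methoxy group, and both stay on it from one side of the arrow to the other, so the whole ester group is what changes place. The ring double bonds as drawn are C3-C9 and C7-C8, with C9-C7 single between them. C3, C9 and C7 each carry one hydrogen. C8 carries the isopropoxy group through its oxygen and has no hydrogen. C3 and C8 are both neighbours of C6, and the ester group ends up on C3, the neighbour with the hydrogen. The ring bond between C3 and C6 is single on both sides of the arrow.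

Four ring bonds change order in the same step: C3-C9 drops to a single bond, C7-C8 drops to a single bond, C9-C7 rises to a double bond and C6-C8 rises to a double bond. The product, `CO[C:4](=O)[C@H:3]1[CH:9]=[CH:7][C:8](OC(C)C)=[C:6]1C`, is a cyclopentadiene ring again, now with C3 as its saturated carbon, bearing the ester group and a hydrogen, and with C6, bearing the methyl group, double-bonded to C8, which keeps the isopropoxy group. The stereocentre of the reactant is C6; in the product it is C3.

Geometries from B3LYP-D3(BJ)/def2-SVP; on them electronic energies in the gas phase, barriers from the reactant at its lowest located minimum. Between B3LYP-D3(BJ)/def2-SVP and B3LYP-D3(BJ)/def2-TZVP this step's barrier moves by +1.2 kcal/mol: from 29.6 kcal/mol to 30.8 kcal/mol. Eight of ten of the 60 steps of its class computed alike show a move between -0.4 kcal/mol and +1.1 kcal/mol, with a median of +0.3 kcal/mol: this step lies over the upper end of that span. A small median move, +0.3 kcal/mol: on a next step of this class computed alike allow for 0.8 kcal/mol around the barrier at B3LYP-D3(BJ)/def2-SVP with the median added: so near the sum came to the barrier at B3LYP-D3(BJ)/def2-TZVP in eight of ten or more of these steps. Held against this step: the sum, 29.9 kcal/mol, lies 0.9 kcal/mol from the barrier at B3LYP-D3(BJ)/def2-TZVP, 30.8 kcal/mol: outside the allowance.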